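Start with what sits on the reacting atoms. In the azide `C=C[N:4]=[N+:7]=[N-:6]`, N4 carries the vinyl group, N7 stands in the middle of the azide chain, and N6 at the end carries no group at all. In the alkene `CC/[CH:1]=[CH:8]/C`, the double bond joins C1 and C8. C1 carries an ethyl group, C8 carries a methyl group, and the two groups are trans across the double bond as drawn.

What can happen when these two meet? The azide ends N4 and N6 must each find an alkene carbon, and you have two ways to pair them. Path 1 is `C=C[N:4]=[N+:7]=[N-:6].CC/[CH:1]=[CH:8]/C>>C=C[N:4]1[N:7]=[N:6][C@@H:1](CC)[C@@H:8]1C`: N4-C8 forms and N6-C1 forms, which puts the methyl group on the carbon next to N4. Path 2 is `C=C[N:4]=[N+:7]=[N-:6].CC/[CH:1]=[CH:8]/C>>C=C[N:4]1[N:7]=[N:6][C@@H:8](C)[C@@H:1]1CC`: N4-C1 forms and N6-C8 forms, which puts the ethyl group there. Both products hold a ring of five atoms, made of N4, N7, N6 and the two former alkene carbons. They differ only in where methyl and ethyl sit on that ring.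

What would you expect from the structures alone? The forecaster reasoned that methyl and ethyl would act as weak donors of very similar strength. It reasoned that the two alkene carbons should be nearly indistinguishable to the azide. The forecaster thought that the ethyl group would be somewhat larger than methyl and that N4 would be the more encumbered end of the azide. The forecaster expected that path 1 would come out marginally lower, with the two barriers effectively the same.

Energies are given in electronic energy at ωB97M-V/def2-TZVP//B3LYP-D3(BJ)/def2-SVP in the gas phase and a barrier is counted from the separated molecules, unless something else is named. The blind forecast that the two barriers would come out about the same holds: the barrier in electronic energy above the separated molecules at ωB97M-V/def2-TZVP//B3LYP-D3(BJ)/def2-SVP in the gas phase on path 1, 20.5 kcal/mol, and that on path 2, 20.5 kcal/mol, are about the same.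

Now open up the two transition states. The bond orders are of Wiberg's kind, in the IAO basis and the charges are IAO charges, at B3LYP-D3(BJ)/def2-SVP. How far have the new bonds come on path 1? N4-C8 has covered 30% of the way to its product bond order at the transition state of path 1, and N6-C1 has covered 37% of the way to its product bond order. And on path 2, where the carbons swap partners? N4-C1 has covered 31% of the way to its product bond order at the transition state of path 2, and N6-C8 has covered 36% of the way to its product bond order. Where does that put the saddle points on the way from the reactants to the ring? The transition state is early in both paths.

Now set the two paths directly side by side. The barrier in electronic energy above the separated molecules at ωB97M-V/def2-TZVP//B3LYP-D3(BJ)/def2-SVP in the gas phase of path 2 and that of path 1 lie 0.0 kcal/mol apart, which counts as about the same. Can you pick one of them? Path 2 and path 1 lie too close to name a winner.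

What about the products? The reaction energy in electronic energy between the separate, relaxed molecules of the two sides at ωB97M-V/def2-TZVP//B3LYP-D3(BJ)/def2-SVP in the gas phase on path 1, -34.9 kcal/mol, and that on path 2, -35.0 kcal/mol, are about the same.

And the two azide ends at the transition state? The two paths are about the same in the charge on N4 and the charge on N6, all at the transition state. Spend a moment on the alkene carbons, where each path has its own pairing. Path 1 shows a charge of -0.07 e on C8 at the transition state of path 1 and a charge of -0.13 e on C1, with C8 meeting N4 and C1 meeting N6. Path 2 shows a charge of -0.08 e on C1 at the transition state of path 2 and a charge of -0.13 e on C8, with C1 meeting N4 and C8 meeting N6.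

Finally, a second pair of barriers completes the case: the barrier in electronic energy above the separated molecules at B3LYP-D3(BJ)/def2-SVP in the gas phase on path 1, 13.7 kcal/mol, and that on path 2, 13.7 kcal/mol, are about the same.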